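In `c1cccc([C@H]2O[C@H]3[C@H]([CH:3]=[O:9])O[C@H](c4ccccc4)O[C@@H]3CO2)c1.[C:7]1N(C(C)=C(C)S1)C.CO>>c1c([C@H]2O[C@H]3[C@@H](O[C@H](c4ccccc4)O[C@@H]3CO2)[C@H:3]([c:7]2sc(C)c([n+]2C)C)[O-:9])cccc1.CO`, the aldehyde carbon C3 carries O9, one hydrogen and a ring carbon that bears a ring oxygen. That ring of the substrate has six atoms and is fused to a second six-membered ring; each ring holds a carbon with a phenyl group between two oxygens. In the trimethylthiazolylidene, C7 sits between the ring sulfur and the ring nitrogen, which carries a methyl group; the two remaining ring carbons carry the other methyl groups. What happens here is an addition of an N-heterocyclic carbene to an aldehyde, with methanol beside the oxygen. In the product C3-C7 is a new bond and O9-C3 drops to a single bond. O9 bears a formal negative charge and the ring nitrogen a formal positive charge, while C3 has four single-bonded neighbours: O9, a hydrogen, the ring carbon and C7. Methanol stands unchanged on both sides as drawn. How long is C3-C7 in the transition structure? The optimised structures have C3-C7 measuring 2.26 Å at the saddle point and a C3-C7 distance of 1.52 Å at the product end of the path. For these two bonds, bond orders are of Wiberg's kind, computed with GFN2-xTB. How far have C3-C7 and O9-C3 changed at the saddle point? The calculation shows C3-C7 with a bond order of 0.28 at the saddle point and O9-C3 with a bond order of 1.67. How high is the barrier to this structure, and where does the step end? Behind both energies and geometries stands OrbMol v2, a neural network potential. The potential stands in for ωB97M-V/def2-TZVPD. Electronic energies were corrected by a small network trained on similar steps at the potential's target DFT level. For the energies, the zero is the minimum at the start of the path, with gas-phase electronic energy; at the reactant end the molecules form one complex. The computed step has an activation barrier of 4.1 kcal/mol. It comes with a -10.7 kcal/mol reaction energy, from the first minimum to the last, with the products together as one complex. Just one starting conformer and arrangement of the partners was followed. Not drawn is a hydrogen bond at the transition state and at the end, from a hydroxyl hydrogen of the methanol to O9. The drawing leaves out a hydrogen bond from the same hydroxyl hydrogen of the methanol to a bridging oxygen of the substrate (three bonds from C3), present at the start.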